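`C[N-:2][N+:6]#[C:8]c1ccc(F)cc1.N#C[C:5](C#N)=[CH2:1]`

The bonds to make run from C8 and N2, the two ends of the chain C8, N6, N2 in `C[N-:2][N+:6]#[C:8]c1ccc(F)cc1`, to C1 and C5, the two carbons of the double bond in `N#C[C:5](C#N)=[CH2:1]`. Let us write down what else changes. C1-C5 drops to a single bond, and C8-N6 drops from a triple to a double bond. Those two changes stay on the board whichever way the two molecules meet.

Now let us look at the ends. On one side of the board, N2 bears a methyl group and the formal negative charge, N6 bears the formal positive charge, and C8 bears the fluorophenyl ring. On the other side, C1 is a methylene end and C5 carries both cyano groups.

Two pairings are open, and we give each its own column. On the substituted carbon at nitrogen path, C8-C1 forms and N2-C5 forms: `C[N-:2][N+:6]#[C:8]c1ccc(F)cc1.N#C[C:5](C#N)=[CH2:1]>>C[N:2]1[N:6]=[C:8](c2ccc(F)cc2)[CH2:1][C:5]1(C#N)C#N`. On the substituted carbon at carbon path, C8-C5 forms and N2-C1 forms: `C[N-:2][N+:6]#[C:8]c1ccc(F)cc1.N#C[C:5](C#N)=[CH2:1]>>C[N:2]1[N:6]=[C:8](c2ccc(F)cc2)[C:5](C#N)(C#N)[CH2:1]1`. Each product is a ring of five atoms, N2, N6, C8, C1 and C5, and the two products differ in the neighbour of the carbon with the two cyano groups: N2 in `C[N:2]1[N:6]=[C:8](c2ccc(F)cc2)[CH2:1][C:5]1(C#N)C#N`, C8 in `CN1CC(C#N)(C#N)C(c2ccc(F)cc2)=N1`.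

We have three things to ask. How far have the new bonds come at each transition state? How high is each barrier? And what sets the two transition states apart?

We need one convention before we walk along either path: the bond orders are of Wiberg's kind, in the IAO basis and the charges are IAO charges, at B3LYP-D3(BJ)/def2-SVP.

Take C8-C1 and N2-C5, the pair in our left-hand column. In the calculation, the two forming bonds have made 10% of their change in bond order on average at the transition state of the substituted carbon at nitrogen path. Over on the two carbons of the old double bond, we find -0.21 e on C1 and -0.11 e on C5.

Now the other pairing, C8-C5 and N2-C1. Here the two forming bonds have made 15% of their change in bond order on average at the transition state of the substituted carbon at carbon path, and at the transition state of the substituted carbon at carbon path, N2-C1 is further along than C8-C5. The two carbons of the old double bond carry -0.18 e on C1 at the transition state of the substituted carbon at carbon path and -0.16 e on C5.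

Where do these two saddle points stand along their paths? The transition state is early in both paths.

We come to the heights. Barriers are counted from the separated molecules; unless something else is named they are given in electronic energy, in the gas phase, at ωB97M-V/def2-TZVP//B3LYP-D3(BJ)/def2-SVP. Setting the two columns side by side, going from the substituted carbon at nitrogen path to the substituted carbon at carbon path lowers the barrier in electronic energy above the separated molecules at ωB97M-V/def2-TZVP//B3LYP-D3(BJ)/def2-SVP in the gas phase by 2.0 kcal/mol, from -5.6 kcal/mol to -7.6 kcal/mol. On that comparison, the substituted carbon at carbon path is favoured over the substituted carbon at nitrogen path, of the paths computed.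

We can read the same structures a second way, where the barrier in electronic energy above the separated molecules at B3LYP-D3(BJ)/def2-SVP in the gas phase on the substituted carbon at nitrogen path, -10.4 kcal/mol, and that on the substituted carbon at carbon path, -11.3 kcal/mol, are about the same. And what of the two products? The reaction energy in electronic energy between the separate, relaxed molecules of the two sides at ωB97M-V/def2-TZVP//B3LYP-D3(BJ)/def2-SVP in the gas phase on the substituted carbon at nitrogen path, -67.3 kcal/mol, is lower than that on the substituted carbon at carbon path, -66.1 kcal/mol.

Let us now take the two transition states one quantity at a time, beginning with the balance between the two new bonds in each. The synchronicity at the transition state of the substituted carbon at nitrogen path, 0.45, is larger than that at the transition state of the substituted carbon at carbon path, 0.36.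

We go on to C8, the atom that bears the fluorophenyl ring, which bonds to C1 in one column and to C5 in the other. The charge on C8 at the transition state of the substituted carbon at nitrogen path, -0.01 e, is more negative than that at the transition state of the substituted carbon at carbon path, 0.11 e.

Then we go to N2, the atom with the formal negative charge in the starting structure, which bonds to C5 in one column and to C1 in the other. The charge on N2 at the transition state of the substituted carbon at nitrogen path, -0.17 e, is more positive than that at the transition state of the substituted carbon at carbon path, -0.22 e.

Does the charge on N2 at the transition state go along with the barrier here?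

In this pair the lower barrier in electronic energy above the separated molecules at ωB97M-V/def2-TZVP//B3LYP-D3(BJ)/def2-SVP in the gas phase goes with the more negative charge on N2 at the transition state.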